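Let us start with what the drawing of `N[C:2](N)=[C:8](N)C[C:4](O)=[O:6]` shows us. C2 carries two amino groups and is double-bonded to C8. C8 carries a third amino group and a methylene group, and that methylene group leads on to C4, the carbon of the carboxylic acid. C4 holds a hydroxyl group and the carbonyl oxygen O6. So the alkene and the carbonyl group are held in one molecule, with a single methylene carbon between C8 and C4.

Now we look at the product, `N[C:2]1(N)[O:6][C@@:4]2(O)C[C@:8]21N`. C4-C8 forms and C2-O6 forms. C2-C8 drops to a single bond, and C4-O6 drops to a single bond as well. The four reacting atoms, C2, C8, C4 and O6, form a ring of four atoms at the saddle point. In the product we count a ring of four atoms with the oxygen in it, and a ring of three carbons made of C4, C8 and the methylene carbon; the two rings share the C4-C8 bond. C2 keeps both of its amino groups, C8 keeps its own, and C4 keeps its hydroxyl group.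

The saddle point and the minima on both sides of it are optimised at B3LYP-D3(BJ)/def2-SVP, and every other level we write on the board is a single point on those geometries. What do we want to know? How high is the climb to this four-atom ring? And how much does the number move when the level changes while the geometries stay as they are?

We write the convention on the board: energies are given in electronic energy at B3LYP-D3(BJ)/def2-SVP in the gas phase, unless something else is named, and a barrier is counted from the minimum at the reactant end of the path.

We take the functionals one after another, and the calculation tells us that on the geometries optimised at B3LYP-D3(BJ)/def2-SVP, the saddle point's and those of the minima on both sides, the barrier in electronic energy above the minimum at the reactant end of the path in the gas phase comes to 58.2 kcal/mol at B3LYP/def2-SVP, 56.0 kcal/mol at ωB97M-V/def2-TZVP and 57.9 kcal/mol at B3LYP-D3(BJ)/def2-SVP.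

The reaction energies get their own corner of the board. At the geometry's own level, the calculation gives a reaction energy of 48.3 kcal/mol in electronic energy between the minima at the two ends of the path at B3LYP-D3(BJ)/def2-SVP in the gas phase. With the dispersion term left off, it gives a reaction energy of 48.0 kcal/mol in electronic energy between the minima at the two ends of the path at B3LYP/def2-SVP//B3LYP-D3(BJ)/def2-SVP in the gas phase. For the third level it gives a reaction energy of 42.1 kcal/mol in electronic energy between the minima at the two ends of the path at ωB97M-V/def2-TZVP//B3LYP-D3(BJ)/def2-SVP in the gas phase.

Now the shifts in the barrier against the geometry's own level, in the same order. For the dispersion term, the calculation says that at B3LYP-D3(BJ)/def2-SVP, in electronic energy, the D3(BJ) dispersion term moves the barrier, counted from the minimum at the reactant end of the path, by 0.3 kcal/mol, which counts as about the same. For the other functional and basis set, going from B3LYP-D3(BJ)/def2-SVP to ωB97M-V/def2-TZVP//B3LYP-D3(BJ)/def2-SVP, in electronic energy in the gas phase, lowers the barrier, counted from the minimum at the reactant end of the path, by 1.9 kcal/mol.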